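Look at the two molecules before you think about any energy. The first, `[O-:3][N+:5]#[C:9]C1CC1`, carries a cyclopropyl ring on C9, and C9 is joined to N5, which bears the formal positive charge, with the negative oxygen O3 at the end. The second, `[CH2:1]=[CH:8]COC`, has a methylene end, C1, and next to it C8, which carries a methoxymethyl group. What has to happen? C9-C8 forms and O3-C1 forms, so a ring closes, and the product is `COC[C@@H]1CON=C1C1CC1`. At the saddle point the reacting atoms make a ring of five.

How high should the climb be? The forecaster reasoned that the cyclopropyl group steadies the dipole somewhat, which should push the barrier up a touch. It thought that the methoxymethyl group, not being conjugated with the double bond, would behave like a plain alkyl chain. An unactivated alkene was therefore expected to give an ordinary barrier for this kind of addition. For the reaction energy the forecaster argued that two pi bonds are traded for two sigma bonds, that the formal charge separation would vanish, and that a great release of energy should result.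

Now you need a convention: energies are given in electronic energy at ωB97M-V/def2-TZVP//B3LYP-D3(BJ)/def2-SVP in the gas phase, unless something else is named, and a barrier is counted from the separated molecules. On that footing the saddle point stands at a barrier in electronic energy above the separated molecules at ωB97M-V/def2-TZVP//B3LYP-D3(BJ)/def2-SVP in the gas phase that comes to 13.8 kcal/mol. On the height of the climb, the blind forecast of 13.0 kcal/mol for the barrier in electronic energy above the separated molecules at ωB97M-V/def2-TZVP//B3LYP-D3(BJ)/def2-SVP in the gas phase came out 0.8 kcal/mol too low, which counts as a hit. The blind forecast of -47.0 kcal/mol for the reaction energy in electronic energy between the separate, relaxed molecules of the two sides at ωB97M-V/def2-TZVP//B3LYP-D3(BJ)/def2-SVP in the gas phase came out 2.6 kcal/mol too high.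

Is that one barrier the only number you can quote for this saddle point? Walk through the kinds of energy. With the vibrations at rest counted in, going from electronic energy to electronic energy with zero-point energy at B3LYP-D3(BJ)/def2-SVP in the gas phase moves the barrier, counted from the separated molecules, by 0.9 kcal/mol, which counts as about the same. As for the enthalpy, going from electronic energy to enthalpy at B3LYP-D3(BJ)/def2-SVP in the gas phase moves the barrier, counted from the separated molecules, by 0.4 kcal/mol, which counts as about the same. What does the free energy do? Here going from electronic energy to free energy (harmonic, 1 atm) at B3LYP-D3(BJ)/def2-SVP in the gas phase raises the barrier, counted from the separated molecules, by 13.2 kcal/mol. With the other treatment of the low modes, going from electronic energy to free energy (low modes after Grimme, 1 atm) at B3LYP-D3(BJ)/def2-SVP in the gas phase raises the barrier, counted from the separated molecules, by 14.1 kcal/mol.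

Last comes the standard state. For a dissolved species the free energy is conventionally referred to a concentration of one mole per litre and not to a gas at atmospheric pressure. Quoted on that standard state, the same saddle point has a barrier in free energy (harmonic, 1 M) above the separated molecules at ωB97M-V/def2-TZVP//B3LYP-D3(BJ)/def2-SVP in the gas phase that comes to 25.1 kcal/mol.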